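Which bonds have to be made and broken in `COC[CH2:9][OH:1].C/[N:2]=[CH:5]/CC(F)F>>COC[CH:9]=[O:1].C[NH:2][CH2:5]CC(F)F`? Two bonds form, H9-C5 and H1-N2, and two break, H9-C9 and O1-H1. C9 carries the methoxymethyl group and O1; it gives up H9, while O1 gives up H1. C5 carries the difluoroethyl group and N2 carries the methyl group; C5 takes up H9 and N2 takes up H1. C9-O1 rises to a double bond, and C5-N2 drops to a single bond. The step drawn here, read from left to right, is an uncatalysed transfer of two hydrogens from an alcohol to an imine.

Where do the structures behind any number come from? The saddle point and the minima on both sides were optimised at B3LYP-D3(BJ)/def2-SVP, and every other level here is a single point on those geometries. Two questions stay open. How high is the barrier of this step at each level? And by how much does the number differ from one level to the next? Unless the sentence names something else, read every energy as electronic energy at B3LYP-D3(BJ)/def2-SVP in the gas phase and every barrier as measured from the separated molecules. Starting from the saddle point as optimised, the calculation arrives at a barrier that comes to 19.1 kcal/mol in electronic energy above the separated molecules at B3LYP-D3(BJ)/def2-SVP in the gas phase. What does a single point at ωB97M-V/def2-TZVP say of this same saddle point? It brings a barrier that comes to 29.8 kcal/mol in electronic energy above the separated molecules at ωB97M-V/def2-TZVP//B3LYP-D3(BJ)/def2-SVP in the gas phase. And what of ωB97X-D/def2-TZVP? That single point yields a barrier that comes to 27.7 kcal/mol in electronic energy above the separated molecules at ωB97X-D/def2-TZVP//B3LYP-D3(BJ)/def2-SVP in the gas phase.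

A barrier leaves a further matter untouched: how do the two sides of the drawn equation stand against each other? Starting again from the level of the optimisation, the calculation arrives at a reaction energy of -3.0 kcal/mol in electronic energy between the separate, relaxed molecules of the two sides at B3LYP-D3(BJ)/def2-SVP in the gas phase. The next single point brings a reaction energy of -1.1 kcal/mol in electronic energy between the separate, relaxed molecules of the two sides at ωB97M-V/def2-TZVP//B3LYP-D3(BJ)/def2-SVP in the gas phase. The remaining one yields a reaction energy of -2.2 kcal/mol in electronic energy between the separate, relaxed molecules of the two sides at ωB97X-D/def2-TZVP//B3LYP-D3(BJ)/def2-SVP in the gas phase.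

Now back to the barrier, with the second open question: how many kilocalories separate each single point from the level of the geometries, and in which direction? Taking the levels in the same order, going from B3LYP-D3(BJ)/def2-SVP to ωB97M-V/def2-TZVP//B3LYP-D3(BJ)/def2-SVP, in electronic energy in the gas phase, raises the barrier, counted from the separated molecules, by 10.7 kcal/mol. For the remaining single point, going from B3LYP-D3(BJ)/def2-SVP to ωB97X-D/def2-TZVP//B3LYP-D3(BJ)/def2-SVP, in electronic energy in the gas phase, raises the barrier, counted from the separated molecules, by 8.6 kcal/mol.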